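`CC(=O)/[CH:7]=[N+:8](\C)[CH2-:4].C/[CH:5]=[CH:6]/C`

What does it do to this ring closure if the group on C7 is acetyl in one case and ethyl in the other?

Let us begin with the drawings, slowly. The acetyl member is `CC(=O)/[CH:7]=[N+:8](\C)[CH2-:4].C/[CH:5]=[CH:6]/C>>CC(=O)[C@@H:7]1[N:8](C)[CH2:4][C@H:6](C)[C@H:5]1C`, and the ethyl member is `CC/[CH:7]=[N+:8](\C)[CH2-:4].C/[CH:5]=[CH:6]/C>>CC[C@@H:7]1[N:8](C)[CH2:4][C@H:6](C)[C@H:5]1C`. In both ylides C4 is a methylene end with a formal negative charge, N8 has a formal positive charge and a methyl group, and C7 is double-bonded to N8. The partner is the same butene in both, with one methyl group on C5 and one on C6. Two bonds form, C7-C5 and C4-C6. The product is a five-membered ring. The one change sits on C7, an atom that gains a bond: in the acetyl member a carbonyl carbon is attached directly to it, and in the ethyl member a methylene carbon is.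

Before any numbers, here is what a forecaster working from the structures alone thought. The forecaster reasoned that the filled orbital of the ylide would donate into the empty orbital of the alkene. It expected the ethyl group to leave the ylide relatively high in energy and nucleophilic. It reasoned that the acetyl carbonyl would delocalize the negative charge onto oxygen and lower that filled orbital. The forecaster expected this stabilization to be partly surrendered as the new bond at C7 forms. The forecaster concluded that the ethyl member would have the lower barrier, and it also guessed the size of the gap.

Unless something else is named, barriers are counted from the separated molecules and given in electronic energy, in the gas phase, at ωB97M-V/def2-TZVP//B3LYP-D3(BJ)/def2-SVP. The blind forecast that the ethyl member would have the lower barrier holds: the barrier in electronic energy above the separated molecules at ωB97M-V/def2-TZVP//B3LYP-D3(BJ)/def2-SVP in the gas phase for the acetyl member, 6.7 kcal/mol, is higher than that for the ethyl member, -0.3 kcal/mol. As for the size, the blind forecast of 3.0 kcal/mol for the gap by which the ethyl member would lie below the other, both barriers taken in electronic energy above the separated molecules at ωB97M-V/def2-TZVP//B3LYP-D3(BJ)/def2-SVP in the gas phase, came out 4.0 kcal/mol too small. Going from one member to the other, the barrier in electronic energy above the separated molecules at ωB97M-V/def2-TZVP//B3LYP-D3(BJ)/def2-SVP in the gas phase of the ethyl member lies 7.0 kcal/mol below that of the acetyl member.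

Now take the transition state of each member, one bond at a time. The changed group stands on C7. The bond to ask about next is C7-C5. C7-C5 at the transition state of the acetyl member, 2.51 Å, and that bond at the transition state of the ethyl member, 2.52 Å, are about the same. The other forming bond joins the methylene end C4 to C6. C4-C6 at the transition state of the ethyl member, 2.50 Å, is longer than that bond at the transition state of the acetyl member, 2.21 Å. Within the acetyl member, C4-C6 at the transition state of the acetyl member, 2.21 Å, is shorter than C7-C5, 2.51 Å. Within the ethyl member, C7-C5 at the transition state of the ethyl member, 2.52 Å, and C4-C6, 2.50 Å, are about the same.

Lengths are one measure, and bond orders give another. Here, by bond order is meant the Wiberg bond order in the IAO basis, at B3LYP-D3(BJ)/def2-SVP. The mean share of their change in bond order that the two forming bonds have made at the transition state of the acetyl member, 30%, is larger than that at the transition state of the ethyl member, 21%. C4-C6 and C7-C5 are about equally far along at the transition state of the ethyl member. On how evenly the two bonds change, the synchronicity at the transition state of the ethyl member, 0.96, is larger than that at the transition state of the acetyl member, 0.79. For the position along the path, the transition state is early in both members. At the end of the step, the reaction energy in electronic energy between the separate, relaxed molecules of the two sides at ωB97M-V/def2-TZVP//B3LYP-D3(BJ)/def2-SVP in the gas phase for the acetyl member, -60.7 kcal/mol, is higher than that for the ethyl member, -76.9 kcal/mol.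

Which distance at the transition state goes with the lower barrier in this pair?

In this pair the lower barrier in electronic energy above the separated molecules at ωB97M-V/def2-TZVP//B3LYP-D3(BJ)/def2-SVP in the gas phase goes with the longer C4-C6 distance at the transition state.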